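`CS[C:6](=[S:2])[O:7][C:3](C)(Cc1ccco1)[CH3:8]>>CS[C:6]([SH:2])=[O:7].C[C:3](Cc1ccco1)=[CH2:8]`

`CS[C:6](=[S:2])[O:7][C:3](C)(CCOC(C)=O)[CH3:8]>>CS[C:6]([SH:2])=[O:7].CC(=O)OCC[C:3](C)=[CH2:8]`

Read from left to right, both reactions drawn here are of one class: each is a Chugaev elimination.

One group is swapped between the two structures: the 2-furyl member carries a furan ring, joined through the ring carbon next to the ring oxygen, and the acetoxymethyl member carries a methylene that bears an acetate ester through oxygen. Each starting material is a xanthate of a tertiary alcohol. C6 bears a methylthio group, the thione sulfur S2 and the oxygen O7, and O7 is bonded to the tertiary carbon C3. C3 holds an untouched methyl, the methyl carbon C8 with its hydrogen H8, and a methylene arm. The swapped group hangs on that arm: it sits on no reacting atom, but on a neighbour of one. In both members, H8-S2 forms, H8-C8 breaks and C3-O7 breaks, and the reacting atoms form a ring of six atoms at the transition state. C8-C3 rises to a double bond, O7-C6 rises to a double bond, and C6-S2 drops to a single bond. Each member gives an alkene with its new double bond between C3 and C8, with the methyl and the arm still on C3. The second product is the same for both: C6 holds the methylthio group, the thiol group S2-H8 and a carbonyl oxygen, O7.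

Two barriers that lie 1.0 kcal/mol or less apart count as too close to call; each structure is optimised at B3LYP-D3(BJ)/def2-SVP, and the harmonic frequencies are computed on it at the same level; the level B3LYP-D3(BJ)/def2-SVP and the gas phase apply to every barrier here; the two barriers have the same kind of zero: the reactant at its lowest located minimum; 298.15 K and 1 atm, ideal gas, are the conditions of the free energies. The 2-furyl member's barrier stands at 29.5 kcal/mol and the acetoxymethyl member's at 25.8 kcal/mol in electronic energy: the acetoxymethyl member has the lower barrier, by 3.7 kcal/mol. For the 2-furyl member the barrier in free energy is 25.8 kcal/mol, for the acetoxymethyl member it is 22.6 kcal/mol: the acetoxymethyl member has the lower barrier, by 3.2 kcal/mol. The barriers move by -3.7 kcal/mol for the 2-furyl member and by -3.2 kcal/mol for the acetoxymethyl member between electronic energy and free energy; the gap, the acetoxymethyl member's barrier less the 2-furyl member's, goes from -3.7 kcal/mol to -3.2 kcal/mol: a move of 0.5 kcal/mol. Over 117 counted pairs, made of 137 reactions of this class, the same change of the kind of energy moves a barrier by 5.1 kcal/mol in the median and a pair's gap by 0.7 kcal/mol, sizes without sign; eight of ten gaps move by 1.3 kcal/mol or less; where the gap is called in electronic energy, in 85 pairs, the order holds in free energy in 71, turns in none and is too close to call in 14; this pair is one of those counted. With a further pair of the class in view, the gap in electronic energy stands for the gap in free energy, give or take 1.3 kcal/mol in eight cases of ten; a barrier by itself moves by 5.1 kcal/mol in the median, at least twice as far as a gap (0.7 kcal/mol); these numbers are on the change of the kind of energy alone, not on how true the harmonic treatment is. This pair's own move of the gap, 0.5 kcal/mol, lies within the 1.3 kcal/mol that covers eight cases of ten; the pair's order holds: the acetoxymethyl member has the lower barrier in electronic energy and in free energy.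

How often such an estimate holds was counted on some computed cases of the class; for further cases it may hold less often.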